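Start with the groups you can read off the drawing of `CC[C@@]1(C(=O)OC)C[C@@H:3]2[CH:5]=[N:7][C@@:6]1(C)[N:4]=[N:9]2`. C6 carries a methyl group and stands next to a quaternary carbon that bears an ethyl group and the ester group. C3 carries a single hydrogen and stands next to a ring methylene. N4 sits on C6, N9 sits on C3, and a double bond joins those two nitrogens. On the other side of the bicycle, a double bond joins C5 and N7.

Now write out the whole step: `CC[C@@]1(C(=O)OC)C[C@@H:3]2[CH:5]=[N:7][C@@:6]1(C)[N:4]=[N:9]2>>CC[C@@]1(C(=O)OC)C[CH:3]=[CH:5][N:7]=[C:6]1C.[N:9]#[N:4]`.

As drawn, from left to right, this step is a retro-Diels-Alder loss of dinitrogen from the bicyclic adduct of an azine and an alkene.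

What changes? C6-N4 and N9-C3 break, and N4 leaves with N9 as a free molecule. C3-C5 rises to a double bond, C5-N7 drops to a single bond, and C6-N7 rises to a double bond. The product is a six-membered ring that still holds the ethyl group, the ester group and the methyl group.

How high should the barrier be? The forecaster thought that opening the caged bicycle would lower the barrier against an open azo compound, and it reasoned that the conjugation gained in the product would help further. The forecaster judged the compound labile.

And the energy of the whole step? The forecaster reasoned that the new nitrogen-nitrogen triple bond would outweigh the two carbon-nitrogen single bonds lost, and that opening the cage would add to that. The electronic energy alone should be strongly downhill.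

So how high is the climb? What follows is electronic energy at ωB97M-V/def2-TZVP on geometries from B3LYP-D3(BJ)/def2-SVP in the gas phase wherever nothing else is named, with each barrier counted from the reactant at its lowest located minimum. The calculation gives a barrier in electronic energy above the reactant at its lowest located minimum at ωB97M-V/def2-TZVP//B3LYP-D3(BJ)/def2-SVP in the gas phase that comes to 10.6 kcal/mol.

The blind forecast of 21.0 kcal/mol for the barrier in electronic energy above the reactant at its lowest located minimum at ωB97M-V/def2-TZVP//B3LYP-D3(BJ)/def2-SVP in the gas phase lies 10.4 kcal/mol over the calculated value.

What do other functionals give on the same geometries? With the saddle point and the minima on both sides kept as optimised at B3LYP-D3(BJ)/def2-SVP, the barrier in electronic energy above the reactant at its lowest located minimum in the gas phase comes to 7.3 kcal/mol at B3LYP-D3(BJ)/def2-SVP, 9.3 kcal/mol at M06-2X/6-311+G(d,p), 9.7 kcal/mol at PBE0-D3(BJ)/def2-TZVP, 12.1 kcal/mol at ωB97X-D/def2-SVP and 10.6 kcal/mol at ωB97M-V/def2-TZVP.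

Now take the shifts one at a time. Start with this one: in electronic energy in the gas phase, the change from B3LYP-D3(BJ)/def2-SVP to M06-2X/6-311+G(d,p)//B3LYP-D3(BJ)/def2-SVP raises the barrier, counted from the reactant at its lowest located minimum, by 2.0 kcal/mol. Next, in electronic energy in the gas phase, the change from B3LYP-D3(BJ)/def2-SVP to PBE0-D3(BJ)/def2-TZVP//B3LYP-D3(BJ)/def2-SVP raises the barrier, counted from the reactant at its lowest located minimum, by 2.4 kcal/mol. The third case: in electronic energy in the gas phase, the change from B3LYP-D3(BJ)/def2-SVP to ωB97X-D/def2-SVP//B3LYP-D3(BJ)/def2-SVP raises the barrier, counted from the reactant at its lowest located minimum, by 4.8 kcal/mol.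

What about a continuum around the molecule? Take this model: going from the gas phase to a conductor-like polarizable continuum model of acetonitrile at B3LYP-D3(BJ)/def2-SVP, in electronic energy, raises the barrier, counted from the reactant at its lowest located minimum, by 1.6 kcal/mol. Add a further model: going from the gas phase to the SMD (solvation model based on density) continuum model of acetonitrile at B3LYP-D3(BJ)/def2-SVP, in electronic energy, raises the barrier, counted from the reactant at its lowest located minimum, by 2.1 kcal/mol. And the last case: going from the gas phase to a conductor-like polarizable continuum model of toluene at B3LYP-D3(BJ)/def2-SVP, in electronic energy, moves the barrier, counted from the reactant at its lowest located minimum, by 0.9 kcal/mol, which counts as about the same.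

Where does the step lead?

The step has a reaction energy of -36.1 kcal/mol in electronic energy between the minima at the two ends of the path at ωB97M-V/def2-TZVP//B3LYP-D3(BJ)/def2-SVP in the gas phase.

It also has a reaction energy of -34.0 kcal/mol in electronic energy between the minima at the two ends of the path at B3LYP-D3(BJ)/def2-SVP in the gas phase.

The step shows a reaction energy of -33.9 kcal/mol in electronic energy between the separate, relaxed molecules of the two sides at ωB97M-V/def2-TZVP//B3LYP-D3(BJ)/def2-SVP in the gas phase.

The blind forecast of -42.0 kcal/mol for the reaction energy in electronic energy between the separate, relaxed molecules of the two sides at ωB97M-V/def2-TZVP//B3LYP-D3(BJ)/def2-SVP in the gas phase lies 8.1 kcal/mol under the calculated value.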